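What could the forecaster see? It saw the structures, the bonds that change, the level and medium of the calculation, and what was asked. It saw no number from the calculation: no energy, no distance and no bond order.

The step as drawn is `CO[C:9](=[CH2:4])/[CH:8]=[CH:2]/CCC/[CH:3]=[CH:1]/F>>CO[C:9]1=[CH:8][C@@H:2]2CCC[C@H:3]2[C@H:1](F)[CH2:4]1`.

As drawn, from left to right, this step is an intramolecular Diels-Alder reaction.

What can be read from the drawing? In the reactant, C9 carries the methoxy group and is double-bonded to C4. C9 is also joined to C8, and C8 is double-bonded to C2. These four carbons make up the diene. A separate double bond joins C3 and C1, and C1 carries the fluorine. Three methylene groups link C2 to C3. Two bonds form, C4-C1 and C2-C3. C9-C8 rises to a double bond, while C4-C9, C8-C2 and C1-C3 each drop to a single bond. The product has a six-membered ring fused to a five-membered ring, and the methoxy group stays on its double bond.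

What barrier would the structures suggest? The forecaster reasoned that the methoxy group should enrich the diene and push electron density toward C4. It judged that the fluorine would polarize the dienophile only weakly. It concluded that electronic acceleration should be limited. The forecaster thought that the tether should gather the reacting ends and remove much of the entropic cost. It also expected the closure of the five-membered ring to be nearly free of cost. From these points the forecaster inferred a figure for the barrier.

What lengths would the two new bonds have? The forecaster expected them to differ clearly. It reasoned that C2-C3 should be the shorter one, since the tether would hold those atoms close. It thought that C4-C1 should stay considerably longer, since the fluorinated C1 would be the more reluctant partner.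

Where would the transition state lie? The forecaster reasoned that the bonds would be only partly made and that the pi system would be only partly rearranged. It concluded that the transition state should lie centrally between reactant and product.

How high is the climb? One convention covers the energies from here on: energies are given in electronic energy with zero-point energy at ωB97X-D/def2-TZVP//B3LYP-D3(BJ)/def2-SVP in the gas phase and a barrier is counted from the reactant at its lowest located minimum, unless something else is named. For this step the calculation arrives at a barrier that comes to 35.5 kcal/mol above the reactant at its lowest located minimum, in electronic energy with zero-point energy at ωB97X-D/def2-TZVP//B3LYP-D3(BJ)/def2-SVP in the gas phase. The blind forecast of 24.0 kcal/mol for the barrier in electronic energy with zero-point energy above the reactant at its lowest located minimum at ωB97X-D/def2-TZVP//B3LYP-D3(BJ)/def2-SVP in the gas phase proved 11.5 kcal/mol too low. The step as a whole comes with a reaction energy of -33.6 kcal/mol between the reactant and the product, each at its lowest located minimum, in electronic energy with zero-point energy at ωB97X-D/def2-TZVP//B3LYP-D3(BJ)/def2-SVP in the gas phase.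

What do the new bonds look like at the saddle point? The ring fusion in this structure is trans. The optimised geometry has a C4-C1 distance of 2.19 Å at the transition state. The forecast of 2.55 Å for C4-C1 proved 0.36 Å too long. The partner bond stands at a C2-C3 distance of 2.23 Å. The forecast of 2.15 Å for C2-C3 proved 0.08 Å too short, which counts as a hit. Side by side, C4-C1 at the transition state, 2.19 Å, is shorter than C2-C3, 2.23 Å. The path ends with a C4-C1 distance of 1.53 Å at the product end of the path and a C2-C3 distance of 1.53 Å.

What do the reacting carbons carry in charge? The scheme for this question and the next is simple to name: bond orders are Wiberg bond orders in the IAO basis and charges are IAO charges, at B3LYP-D3(BJ)/def2-SVP. The calculation places -0.41 e on C4 at the reactant end of the path and -0.35 e on C4 at the transition state. The pair for its partner reads 0.14 e on C1 at the reactant end of the path and 0.14 e on C1 at the transition state. At the other new bond, the values are -0.12 e on C2 at the reactant end of the path and -0.08 e on C2 at the transition state, and opposite them stand -0.19 e on C3 at the reactant end of the path and -0.19 e on C3 at the transition state.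

How far have the bonds come at the saddle point? The new bonds show a C4-C1 bond order of 0.38 and a C2-C3 bond order of 0.33. Along the diene chain the computed structure has a C4-C9 bond order of 1.42, a C9-C8 bond order of 1.31 and a C8-C2 bond order of 1.51. The dienophile bond stands at a C1-C3 bond order of 1.47. In terms of progress, C4-C1 stands at 39% of its change in bond order, and C2-C3 stands at 34% of its change in bond order. On average the two forming bonds stand at 36% of their change in bond order. At the transition state, C4-C1 and C2-C3 are about equally far along. The path has a single stage. The blind forecast that the transition state would be central does not hold: this is an early transition state.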